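`C/[CH:8]=[N+:6](/C)[O-:9].C[C:7]([N+](=O)[O-])=[CH2:1]>>C[C@@H:8]1[N:6](C)[O:9][C@:7](C)([N+](=O)[O-])[CH2:1]1`

`C=C/[CH:8]=[N+:6](/C)[O-:9].C[C:7]([N+](=O)[O-])=[CH2:1]>>C=C[C@H:8]1[N:6](C)[O:9][C@@:7](C)([N+](=O)[O-])[CH2:1]1`

Taken from left to right as drawn, each of the two reactions is a 1,3-dipolar cycloaddition of a nitrone to an alkene.

The single change between the two structures is the group on C8: a methyl group in the methyl member, a vinyl group in the vinyl member. The left-hand side of each reaction holds two separate molecules. One is the nitrone, in which C8 is doubly bonded to N6, and N6 is bonded to O9; N6 carries a positive formal charge and O9 a negative one. The other is an alkene, the same molecule in both members, with C1 as its methylene end doubly bonded to C7, and with a methyl group and a nitro group on C7. The right-hand side of each reaction holds one molecule, a five-membered ring of C8, N6, O9, C7 and C1. Two bonds are new on this side: C8-C1 forms and O9-C7 forms. C8-N6 drops to a single bond, and C1-C7 drops to a single bond. The formal charges on N6 and O9 are gone. The changed group is attached directly to C8 on each side: on the left-hand side to the doubly bonded carbon of the nitrone, on the right-hand side to a ring carbon bonded to N6 and C1.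

Lower means more negative or less positive, and a lower member is named only where the two differ by more than 1.0 kcal/mol; a reaction energy is, for both members, the difference between the separate, relaxed molecules of the two sides, left-hand side subtracted from right-hand side; structures are not part of the comparison: reactants and products are those optimised at B3LYP-D3(BJ)/def2-SVP for both levels; only the level changes; the reaction energies stay electronic and in the gas phase.

For the reaction energy at B3LYP-D3(BJ)/def2-SVP the calculation returns -34.0 kcal/mol for the methyl member and -28.6 kcal/mol for the vinyl member, so that the methyl member lies 5.4 kcal/mol lower.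

At ωB97M-V/def2-TZVP, -38.1 kcal/mol is computed as the reaction energy of the methyl member, -35.9 kcal/mol as that of the vinyl member; the two differ by 2.2 kcal/mol, with the methyl member the lower.

The difference, the vinyl member's reaction energy less the methyl member's, is what a formal exchange would cost or give: the vinyl member's reaction forwards together with the methyl member's backwards.

On going from B3LYP-D3(BJ)/def2-SVP to ωB97M-V/def2-TZVP the reaction energy of the methyl member shifts by -4.1 kcal/mol, the one of the vinyl member by -7.3 kcal/mol; the difference between the two changes by 3.2 kcal/mol, from +5.4 kcal/mol to +2.2 kcal/mol.

For 534 counted pairs from 643 reactions of the class, one reaction energy shifts by 3.7 kcal/mol and a pair's difference by 0.8 kcal/mol (median sizes); in eight pairs out of ten the difference changes by 1.6 kcal/mol at most; for the 385 pairs that can be ranked at B3LYP-D3(BJ)/def2-SVP, the ranking at ωB97M-V/def2-TZVP is the same in 341, reversed in 1 and too close to call in 43; this pair is one of the pairs counted for the class.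

Given a further pair from this class, carry the difference at B3LYP-D3(BJ)/def2-SVP over unchanged; eight times out of ten the difference at ωB97M-V/def2-TZVP lies within 1.6 kcal/mol of that; in 341 of the 385 ranked pairs the lower member stays the same; one reaction energy alone shifts by 3.7 kcal/mol in the median, at least double the 0.8 kcal/mol of a difference; the 1.6 kcal/mol reflects how the differences scatter, not how accurate either level is.

For this pair the rule is off by 3.2 kcal/mol, a miss outside the 1.6 kcal/mol that covers eight pairs in ten; the ranking is the same both times: the methyl member lies lower at B3LYP-D3(BJ)/def2-SVP and at ωB97M-V/def2-TZVP.

How often such an estimate holds was counted on some computed cases of the class; for further cases it may hold less often.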